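`CCNC(=O)Nc1nc2c[c:4]([O:3]C)[c:2](-[c:10]3[c:1]([O:8]C)ccc[cH:7]3)[cH:6]c2s1`

We start at the bond C2-C10, the single bond that holds two aromatic rings together, and we put the whole structure on the board. `CCNC(=O)Nc1nc2c[c:4]([O:3]C)[c:2](-[c:10]3[c:1]([O:8]C)ccc[cH:7]3)[cH:6]c2s1` On one side of that bond we have a benzene ring carrying C2, fused along one edge to a five-membered ring that holds a sulfur and a nitrogen. That five-membered ring carries a urea chain ending in an ethyl group. On the other side stands a second benzene ring, attached through C10, with no fused partner. What happens here is the passage of two joined aromatic rings through one plane. We mark the atoms that flank the axis in colour on the board. Of the four atoms beside the axis, C4 bears a methoxy group, C6 bears a hydrogen, C1 bears a methoxy group and C7 bears a hydrogen. Both geometries and energies were obtained with the neural network potential OrbMol v2. We now put our questions to the structure. What angle do the rings hold at rest? Which flanking atoms meet as the rings pass? How near do the atoms on each side come? Does the axis bond give way, and does the angle at C2 open? What does the passage cost, and does either end of the turn sit beneath the other?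

We take the angle first, following the dial about the axis. Before the turn the twist about C2-C10 is about 60°, at the transition state 0°, after the turn about 60°. We sketch the rings edge on and mark who meets whom. At the saddle point C4 faces C7 and C6 faces C1. The torsion angle C4-C2-C10-C1 measures 180° at the saddle point. Now we draw dotted lines across both meeting points. Where C4 passes C7, the nearest approach is O3···H7 at 1.92 Å. Where C6 passes C1, H6···O8 closes to 1.91 Å at the saddle point. We turn to the frame that carries the rings. C2-C10 is 1.49 Å before the turn, 1.51 Å at the transition state and 1.49 Å after the turn. At the saddle point the angle C6-C2-C10 comes to 121°; it is 120° before the turn and 120° after the turn.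

With the shape on the board, we move to the energy column. Gas-phase electronic energy is meant, counted from the starting minimum, except where stated. We write down a barrier of 10.1 kcal/mol in electronic energy for the climb. The barrier is that of one starting conformer. Adding the thermal terms, we get 11.4 kcal/mol as the free energy of activation at 298 K (low modes after Grimme). The potential imitates ωB97M-V/def2-TZVPD. Last we compare the two ends of the turn, which carry the same drawing. End minus start is 0.0 kcal/mol in electronic energy, too little to call one the lower. In free energy at 298 K, end minus start is 0.0 kcal/mol. We close with a note in the margin. Only this passage was computed, not the one that brings C4 past C1.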